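Which atoms join when this azine meets this alkyne, and how far can I carry what this step shows to the next one of its kind?

Good question; let us begin with the groups on the reacting atoms in the drawing: `N#Cc1cccc(-[c:4]2[n:11][n:8][cH:2][n:10][n:9]2)c1.C[C:6]#[CH:5]>>C[C:6]1=[CH:5][C@@H:2]2[N:8]=[N:11][C@@:4]1(c1cccc(C#N)c1)[N:9]=[N:10]2`. As drawn, from left to right, this step is a Diels-Alder reaction of an azine with an alkyne. The azine `N#Cc1cccc(-[c:4]2[n:11][n:8][cH:2][n:10][n:9]2)c1` is a six-membered ring of four nitrogens and two carbons, and those two carbons, C4 and C2, stand opposite each other. C4 carries a phenyl ring, and that phenyl ring has a cyano group meta to the azine. C2 carries a hydrogen. Each of the two carbons has two ring nitrogens as neighbours: N9 and N11 at C4, N8 and N10 at C2. The alkyne `[CH:5]#[C:6]C` is a chain of three carbons: C6 carries a methyl group and C5 a hydrogen. The product `C[C:6]1=[CH:5][C@H:2]2[N:10]=[N:9][C@:4]1(c1cccc(C#N)c1)[N:11]=[N:8]2` is one bicyclic molecule with C2 and C4 as its bridgeheads. Two new bonds join the partners: C4-C6 forms and C2-C5 forms. The phenyl ring on C4 and the methyl group on C6 now stand on neighbouring carbons, and the hydrogens on C2 and C5 do too. No drawn bond is gone outright. Three bridges of two atoms each link C2 and C4: N8 and N11, N9 and N10, C5 and C6. C6-C5 is a triple bond in the alkyne and a double bond in the product. C4-N9, C4-N11, N10-C2 and N8-C2 each drop to a single bond. N9-N10 and N11-N8 each rise to a double bond.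

Reaction energies are differences between the separate, relaxed molecules of the two sides; the two levels differ in how the energy is computed, not in the structures: the geometries are those of B3LYP-D3(BJ)/def2-SVP; the comparison is of electronic energies in the gas phase. From B3LYP-D3(BJ)/def2-SVP to B3LYP-D3(BJ)/def2-TZVP this step's reaction energy goes from -36.1 kcal/mol to -32.1 kcal/mol; that is a shift of +4.0 kcal/mol. Over 182 counted steps of this class, the shift has a median of +5.2 kcal/mol, eight of ten from +4.1 kcal/mol to +6.1 kcal/mol; this step is not among those counted; it lies under that span. On a further step of the class, the reaction energy at B3LYP-D3(BJ)/def2-TZVP is estimated as the one at B3LYP-D3(BJ)/def2-SVP plus 5.2 kcal/mol; 1.1 kcal/mol is the margin, as far as that span reaches from the median; that margin is on the change of level alone. Applied to this step, the rule turns -36.1 kcal/mol into -30.9 kcal/mol (plus 5.2 kcal/mol); at B3LYP-D3(BJ)/def2-TZVP the calculation gives -32.1 kcal/mol; the two values lie 1.2 kcal/mol apart, outside the margin; the rule aside, 4.0 kcal/mol separates the value at B3LYP-D3(BJ)/def2-SVP from the value at B3LYP-D3(BJ)/def2-TZVP.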